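The question is how high the barrier of the step `C=C[C:7]#[N+:1][O-:6].COC[CH:8]=[S:5]>>C=C[C:7]1=[N:1][O:6][C@H:8](COC)[S:5]1` is, and what that one number depends on.

Two bonds have to be made: C7-S5 forms and O6-C8 forms. S5-C8 drops to a single bond. C7-N1, drawn triple in the reactant, is drawn double in the product. The drawing shows no bond that breaks outright. C7 ends up joined to S5 and O6 to C8, so a ring closes through C7, N1, O6, C8 and S5. C7 carries the vinyl group and C8 the methoxymethyl group. The formal charges on N1 and O6 are gone in the product. The step drawn here, read from left to right, is a 1,3-dipolar cycloaddition of a nitrile oxide to a thiocarbonyl group.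

How high is the saddle point between the two ends of this step? What becomes of that height when the kind of energy changes, and what when the zero of the count moves?

The level is ωB97M-V/def2-TZVP//B3LYP-D3(BJ)/def2-SVP in the gas phase and the energies are given in electronic energy, unless something else is named; a barrier is counted from the separated molecules. From the separated molecules the calculation finds a 2.1 kcal/mol barrier in electronic energy above the separated molecules at ωB97M-V/def2-TZVP//B3LYP-D3(BJ)/def2-SVP in the gas phase.

Zero-point energy is the next term to enter, and the count then gives a 2.9 kcal/mol barrier in electronic energy with zero-point energy above the separated molecules at ωB97M-V/def2-TZVP//B3LYP-D3(BJ)/def2-SVP in the gas phase. The enthalpy of activation is the difference in enthalpy between the transition state and the starting point of the count, with the thermal terms included. Next comes a 2.4 kcal/mol barrier in enthalpy above the separated molecules at ωB97M-V/def2-TZVP//B3LYP-D3(BJ)/def2-SVP in the gas phase. Free energy is the next kind, and the harmonic treatment yields a 15.2 kcal/mol barrier in free energy (harmonic, 1 atm) above the separated molecules at ωB97M-V/def2-TZVP//B3LYP-D3(BJ)/def2-SVP in the gas phase. Changing the treatment of the low modes gives a 15.9 kcal/mol barrier in free energy (low modes after Grimme, 1 atm) above the separated molecules at ωB97M-V/def2-TZVP//B3LYP-D3(BJ)/def2-SVP in the gas phase. The standard state is the remaining choice. With the harmonic treatment, the switch leads to a 13.3 kcal/mol barrier in free energy (harmonic, 1 M) above the separated molecules at ωB97M-V/def2-TZVP//B3LYP-D3(BJ)/def2-SVP in the gas phase. For the other treatment of the low modes, the same switch leads to a 14.0 kcal/mol barrier in free energy (low modes after Grimme, 1 M) above the separated molecules at ωB97M-V/def2-TZVP//B3LYP-D3(BJ)/def2-SVP in the gas phase.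

Now the zero of the count. The second starting point gives a 7.2 kcal/mol barrier in electronic energy above the complex of the two partners at ωB97M-V/def2-TZVP//B3LYP-D3(BJ)/def2-SVP in the gas phase. Enthalpy and free energy have their own values from this zero, a 6.3 kcal/mol barrier in enthalpy above the complex of the two partners at ωB97M-V/def2-TZVP//B3LYP-D3(BJ)/def2-SVP in the gas phase and an 8.6 kcal/mol barrier in free energy (low modes after Grimme, 1 atm) above the complex of the two partners at ωB97M-V/def2-TZVP//B3LYP-D3(BJ)/def2-SVP in the gas phase.

How far apart do the two zeros lie? Counted from the complex of the two partners the barrier in electronic energy at B3LYP-D3(BJ)/def2-SVP in the gas phase is 7.9 kcal/mol higher than counted from the separated molecules. Keep basis-set superposition in mind: with a double-zeta basis, partners that sit close use each other's basis functions, so the complex and the saddle point both come out a few kcal/mol too low relative to the separated molecules.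

Where does the step lead? The step shows a reaction energy of -45.8 kcal/mol in electronic energy between the minima at the two ends of the path at ωB97M-V/def2-TZVP//B3LYP-D3(BJ)/def2-SVP in the gas phase. It shows a reaction energy of -36.3 kcal/mol in electronic energy between the minima at the two ends of the path at B3LYP-D3(BJ)/def2-SVP in the gas phase.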